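`C=[C:2](C)[CH2:4][NH:8][CH:6]=O`

Which bonds have to be made and broken among C2, C4, C6 and N8 in `C=[C:2](C)[CH2:4][NH:8][CH:6]=O>>[NH:8]=[CH2:4].C=[C:2](C)[CH:6]=O`?

This step is classed by the bonds that change in it: a carbon-carbon bond forms, a carbon-carbon bond breaks, a carbon-nitrogen bond breaks and a carbon-nitrogen single bond becomes a double bond; the other members are steps that start from one molecule, taken from two public data sets and computed anew, that share this pattern. The class takes in which changing bonds share an atom and leaves out all else in a structure; in size the members go up to 10 non-hydrogen atoms.

What is the starting molecule? It is a formamide. Its nitrogen N8 bears one hydrogen, the formyl carbon C6 and the methylene carbon C4. C6 bears one hydrogen and a doubly bonded oxygen. C4 bears two hydrogens and links N8 to C2, an alkene carbon that carries a methyl group and a double bond to a terminal methylene.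

Which connections are lost? C4-C2 breaks and N8-C6 breaks. One molecule gives two.

What is new in the products? C2-C6 forms, and C2 now bears the formyl carbon in place of C4. That product is methacrolein, an aldehyde. C4-N8 rises to a double bond, which gives methanimine, in which C4 bears two hydrogens and N8 bears one.

How are the reacting atoms connected at the saddle point? C2, C4, N8 and C6 form a ring of four atoms. Each of these atoms takes part in two of the four changing bonds.

The two barriers told here count from the minimum at the reactant end of the path; in this class one molecule passes through the saddle point; all at B3LYP-D3(BJ)/def2-SVP in the gas phase, the geometries and harmonic frequencies too. The zero-point energy is the vibrational energy left at absolute zero; the saddle point's share less the starting point's is added to the electronic barrier. This step has an electronic barrier of 96.3 kcal/mol; with zero-point energy it stands at 93.0 kcal/mol: a correction of -3.3 kcal/mol. The class is counted over 151 steps: their median correction is -3.2 kcal/mol, and four in five of them fall between -4.2 kcal/mol and -2.4 kcal/mol; the step told here lies inside that range. With 3.2 kcal/mol taken off, the electronic barrier met the barrier with zero-point energy within 1.0 kcal/mol in at least four of five counted steps; the same serves for a further step of the class. Here: 93.1 kcal/mol with the median correction, 93.0 kcal/mol by the calculation: 0.1 kcal/mol apart, inside the margin.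

How often such an estimate holds was counted on some computed cases of the class; for further cases it may hold less often.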